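The difluoromethyl member: `[CH3:6][OH:8].FC(F)C[CH:4]=[O:3]>>[CH2:6]=[O:8].FC(F)C[CH2:4][OH:3]`

The isopropoxy member: `[CH3:6][OH:8].CC(C)OC[CH:4]=[O:3]>>[CH2:6]=[O:8].CC(C)OC[CH2:4][OH:3]`

Taken from left to right as drawn, the one reaction is an uncatalysed transfer of two hydrogens from an alcohol to a carbonyl group and so is the other.

Same in both members: methanol stands on the left-hand side and formaldehyde on the right-hand side. Methanol's partner on the left-hand side is an aldehyde, with C4 as its carbonyl carbon and O3 as its carbonyl oxygen; on the right-hand side that partner is a primary alcohol. Two bonds are new on the right-hand side: H6-C4 and H8-O3. Gone are H6-C6 and O8-H8. C6-O8 rises to a double bond, and C4-O3 drops to a single bond.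

Now the one changed group. In the difluoromethyl member, the difluoromethyl group is attached through its carbon to the methylene carbon next to C4. In the isopropoxy member, the isopropoxy group is attached through its oxygen to that same methylene carbon. Either group is one atom removed from the atoms whose bonds change: that methylene carbon lies between it and C4, on the left-hand side and the right-hand side alike.

Right-hand side less left-hand side, taken between the separate, relaxed molecules of the two sides: that is either member's reaction energy; neither the kind of energy nor the medium changes: each number is an electronic reaction energy in the gas phase; a difference of 1.0 kcal/mol or less is too close to call; above that, the lower reaction energy is the more negative or less positive one; reactants and products keep the structures optimised at B3LYP-D3(BJ)/def2-SVP, at whichever level their energy is computed.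

Taken at M06-2X/def2-TZVP, the reaction energy is 2.8 kcal/mol in the difluoromethyl member's case and 0.9 kcal/mol in the isopropoxy member's; the two differ by 1.9 kcal/mol, with the isopropoxy member the lower.

The difluoromethyl member's reaction energy at ωB97M-V/def2-TZVP amounts to 2.8 kcal/mol, the isopropoxy member's to 0.9 kcal/mol; the two differ by 1.9 kcal/mol, with the isopropoxy member the lower.

The isopropoxy member's reaction energy less the difluoromethyl member's equals the energy of an exchange on paper, in which the isopropoxy member's reaction runs forwards and the difluoromethyl member's backwards.

Between M06-2X/def2-TZVP and ωB97M-V/def2-TZVP the shifts in reaction energy are 0.0 kcal/mol for the difluoromethyl member, 0.0 kcal/mol for the isopropoxy member: the difference stays at -1.9 kcal/mol, the same to the tenth.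

For this class the count runs over 249 pairs, which draw on 225 reactions: one reaction energy shifts by 0.2 kcal/mol and a pair's difference by 0.2 kcal/mol (median sizes); in eight pairs out of ten the difference changes by 0.4 kcal/mol at most; for the 154 pairs that can be ranked at M06-2X/def2-TZVP, the ranking at ωB97M-V/def2-TZVP is the same in 150, reversed in none and too close to call in 4; this pair is part of that count.

If the pair is a new one of this class, no correction is applied: the difference at M06-2X/def2-TZVP is taken over at ωB97M-V/def2-TZVP, and eight times out of ten that misses by 0.4 kcal/mol or less; the ranking is kept in 150 of 154 ranked pairs; for a single reaction energy the median shift, 0.2 kcal/mol, is not above the 0.2 kcal/mol by which a difference changes; the 0.4 kcal/mol reflects how the differences scatter, not how accurate either level is.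

The rule holds exactly here: the difference is the same to the tenth at both settings; the isopropoxy member stays the lower member, at M06-2X/def2-TZVP and at ωB97M-V/def2-TZVP.

How often such an estimate holds was counted on some computed cases of the class; for further cases it may hold less often.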